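`C[C:3]1=[CH:8]C[CH:7]=[CH:2]1.FC(F)(F)[CH:4]=[O:5]>>C[C:3]1=[CH:2][C@H:7]2C[C@@H:8]1[O:5][C@H:4]2C(F)(F)F`

`C[C:3]1=[CH:8]C[CH:7]=[CH:2]1.C[CH:4]=[O:5]>>C[C:3]1=[CH:2][C@@H:7]2C[C@H:8]1[O:5][C@@H:4]2C`

One class holds both reactions shown: taken from left to right as drawn, either one is a hetero-Diels-Alder reaction of a diene with a heterodienophile.

One group separates the two reactions: the substituent on C4 is trifluoromethyl in the trifluoromethyl member and methyl in the methyl member. In each member the left-hand side holds two molecules: a five-membered carbocyclic diene, with double bonds C3-C8 and C7-C2 and a methyl group on C3, and an aldehyde whose carbonyl bond is C4-O5. The right-hand side holds one molecule, a bicycle in which a six-membered ring of C7, C2, C3, C8, O5 and C4 is bridged between C7 and C8 by the methylene carbon of the diene. Two new bonds appear on that side: C7-C4 forms and C8-O5 forms. No atom leaves, and no link between two atoms is lost. C3-C8 drops to a single bond, C7-C2 drops to a single bond and C4-O5 drops to a single bond, while C2-C3 rises to a double bond. The changed group stands on C4 on both sides: on the carbonyl carbon on the left, and on the ring carbon between O5 and C7 on the right. It is therefore bonded directly to an atom whose bonds change.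

The four reaction energies are electronic energies, computed at B3LYP-D3(BJ)/def2-SVP; the same structures, those optimised in the gas phase, are used in both media; a difference of 1.0 kcal/mol or less is too close to call; above that, the lower reaction energy is the more negative or less positive one; right-hand side less left-hand side, taken between the separate, relaxed molecules of the two sides: that is either member's reaction energy.

In the gas phase the reaction energy of the trifluoromethyl member is -19.9 kcal/mol and that of the methyl member -9.8 kcal/mol: the trifluoromethyl member is lower in reaction energy by 10.1 kcal/mol.

The trifluoromethyl member has a reaction energy of -19.4 kcal/mol in a conductor-like polarizable continuum model of toluene, the methyl member one of -8.3 kcal/mol: a difference of 11.1 kcal/mol, and the trifluoromethyl member lies lower.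

Subtracting the trifluoromethyl member's reaction energy from the methyl member's gives the energy of a formal exchange: the methyl member's reaction forwards, the trifluoromethyl member's backwards.

The step from the gas phase to the conductor-like model of toluene changes the reaction energy of the trifluoromethyl member by +0.5 kcal/mol and that of the methyl member by +1.5 kcal/mol; that takes the difference from +10.1 kcal/mol to +11.1 kcal/mol: a change of 1.0 kcal/mol.

Within the class (479 counted pairs from 470 reactions), one reaction energy shifts by 1.1 kcal/mol and a pair's difference by 0.3 kcal/mol (median sizes); in eight pairs out of ten the difference changes by 0.7 kcal/mol at most; of 337 pairs with a lower member in the gas phase, that member is still the lower in the conductor-like model of toluene in 324, the other one in none, and the call is too close in 13; that count includes this pair.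

Given a further pair from this class, estimate the difference in the conductor-like model of toluene by the one in the gas phase; eight times out of ten the two lie within 0.7 kcal/mol; of the 337 ranked pairs the ranking survives in 324; for a single reaction energy the median shift is 1.1 kcal/mol, two times the difference's 0.3 kcal/mol or more; the 0.7 kcal/mol reflects how the differences scatter, not how accurate the continuum model is.

For this pair the rule is off by 1.0 kcal/mol, a miss outside the 0.7 kcal/mol that covers eight pairs in ten; the trifluoromethyl member stays the lower member, in the gas phase and in the conductor-like model of toluene.

How often such an estimate holds was counted on some computed cases of the class; for further cases it may hold less often.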